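What can anyone know here before a calculation? The forecaster saw the two structures, the bonds that change, the level and the medium, and it saw no number of any kind: no energy, no length, no bond order. The reaction as drawn is `O=c1o[cH:1][c:3](C(F)(F)F)[cH:2][cH:6]1.C[C:4]#[C:5]C=O>>C[C:4]1=[C:5](C=O)[C@H:6]2C(=O)O[C@@H:1]1[C:3](C(F)(F)F)=[CH:2]2`. As drawn, from left to right, this step is a Diels-Alder reaction of a 2-pyrone with an alkyne. Partner A is `O=c1[cH:6][cH:2][c:3](C(F)(F)F)[cH:1]o1`, which bears C1, C2, C3 and C6, and partner B is `C[C:4]#[C:5]C=O`, which bears C4 and C5.

What do the drawings settle by themselves? The ring of partner A has six atoms: the carbonyl carbon, the ring oxygen, then C1, C3, C2 and C6. C1 stands beside the ring oxygen, C6 stands beside the carbonyl carbon, and the trifluoromethyl group stands on C3. In partner B the methyl group is on C4 and the aldehyde group is on C5. Two bonds form, C1-C4 and C6-C5, while C5-C4, drawn triple in partner B, is drawn double in the product. There the drawings stop. How high the step climbs and what the saddle point looks like have to be reasoned out or computed.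

The forecaster began with the two ends of each partner. It reasoned, mistakenly, that the ring oxygen would make C1 the most nucleophilic terminus; that oxygen in fact makes the far end, C6, the more nucleophilic one. On that mistaken premise, C6 was thought to be less electron-rich. The forecaster judged that the aldehyde would make C4 the most electrophilic alkyne carbon. It concluded that C1 and C4 would form the strongest pairing. C1-C4 should therefore be the more advanced bond, with C6-C5 lagging. For the height of the barrier, the forecaster argued that the pyrone would pay for giving up its ring stabilization. It reasoned that the stiff alkyne would demand electronic energy as well. The forecaster expected the trifluoromethyl group on C3 to slow the step somewhat. The forecaster assumed that bringing two molecules together would add a further cost in free energy. The forecaster pictured a central transition state, with the geometry roughly midway between reactants and product.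

Each of these claims can be tested, but what has to be established beforehand? Does the path pass over one barrier or several? The path has a single stage. The saddle point on it has a single imaginary frequency of 470i cm-1.

What distance separates C1 from C4 at that point? The optimised structure has C1-C4 at 2.09 Å at the transition state. The forecast of 2.20 Å for C1-C4 was 0.11 Å too long, which counts as a hit.

And what separates C6 from C5? The computed geometry shows C6-C5 at 2.38 Å. The forecast of 2.48 Å for C6-C5 was 0.10 Å too long, which counts as a hit.

A distance needs a yardstick: where do these two bonds end up? The path closes with C1-C4 at 1.53 Å at the product end of the path and C6-C5 at 1.53 Å. Length is one measure of a bond and its order is another. Here, by bond order is meant the Wiberg bond order in the IAO basis, by charge the IAO charge, at B3LYP-D3(BJ)/def2-SVP. The saddle point has C1-C4 with a bond order of 0.40 at the transition state and C6-C5 with a bond order of 0.26. What of the carbon pair from partner B? The same structure has C5-C4 with a bond order of 2.32. Inside the pyrone ring it has C2-C3 with a bond order of 1.42, C6-C2 with a bond order of 1.43 and C3-C1 with a bond order of 1.30.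

How far have the new bonds come on the way from one end of the path to the other? C1-C4 has made 41% of its change in bond order, and C6-C5 has made 26% of its change in bond order. The two forming bonds have made 34% of their change in bond order on average. The blind forecast that the transition state would be central does not hold: this is an early transition state.

How is the stretching shared out in the motion across the saddle? C1-C4 makes up 74% of the stretching of the two forming bonds in the imaginary mode, and C6-C5 makes up 26% of the stretching of the two forming bonds in the imaginary mode. The pair of bonds has a synchronicity of 0.78 at the transition state.

That leaves the price of reaching this structure. The level is ωB97M-V/def2-TZVP//B3LYP-D3(BJ)/def2-SVP in the gas phase and the energies are given in free energy (harmonic, 1 atm), unless something else is named; a barrier is counted from the separated molecules. What does it cost to bend each partner into shape, and what does their contact return? The 21.6 kcal/mol of electronic energy to distort partner A, the 14.2 kcal/mol of electronic energy to distort partner B and the electronic interaction energy of -18.5 kcal/mol between them add up to the barrier of 17.3 kcal/mol in electronic energy above the separated molecules at B3LYP-D3(BJ)/def2-SVP in the gas phase. Between the two partners, the electronic distortion energy of partner B at B3LYP-D3(BJ)/def2-SVP in the gas phase, 14.2 kcal/mol, is smaller than that of partner A, 21.6 kcal/mol.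

What does the finished step deliver? Its two sides are separated by a reaction energy of -22.5 kcal/mol in free energy (harmonic, 1 atm) between the separate, relaxed molecules of the two sides at ωB97M-V/def2-TZVP//B3LYP-D3(BJ)/def2-SVP in the gas phase.

How high, then, is the climb in free energy? The calculation arrives at a 36.0 kcal/mol barrier in free energy (harmonic, 1 atm) above the separated molecules at ωB97M-V/def2-TZVP//B3LYP-D3(BJ)/def2-SVP in the gas phase. The blind forecast of 32.0 kcal/mol for the barrier in free energy (harmonic, 1 atm) above the separated molecules at ωB97M-V/def2-TZVP//B3LYP-D3(BJ)/def2-SVP in the gas phase was 4.0 kcal/mol too low.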